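`C[C:4]1=[CH:5][C:3](=O)[C@@H:7]1Cc1ccccc1`

The carbonyl carbon C3 is bonded to C7, which carries a benzyl group, and to C5, which carries a hydrogen. C4 lies between C5 and C7 and bears a methyl group. The ring of the reactant has four members.

The step as drawn is `C[C:4]1=[CH:5][C:3](=O)[C@@H:7]1Cc1ccccc1>>C/[C:4]([CH:5]=[C:3]=O)=[CH:7]\Cc1ccccc1`. As drawn, from left to right, this step is an electrocyclic ring opening of a cyclobutenone to a vinylketene. C3-C7 breaks, C3-C5 rises to a double bond, C4-C7 rises to a double bond, and C5-C4 drops to a single bond. The drawn product is an open chain: C3 stands at its end, doubly bonded to its oxygen and to C5, and C7 still carries the benzyl group.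

How high is the barrier to this opening? Does that height stay one number when electronic energy gives way to zero-point energy, enthalpy and free energy? How far does it move with the level of theory on the same structures, and how far with a solvent model? All of these questions concern one and the same saddle point.

What follows is electronic energy at ωB97M-V/def2-TZVP on geometries from B3LYP-D3(BJ)/def2-SVP in the gas phase wherever nothing else is named, with each barrier counted from the reactant at its lowest located minimum. The calculation starts from a barrier in electronic energy above the reactant at its lowest located minimum at ωB97M-V/def2-TZVP//B3LYP-D3(BJ)/def2-SVP in the gas phase that comes to 28.3 kcal/mol.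

Zero-point energy is the next kind to consider, and with it the step has a barrier in electronic energy with zero-point energy above the reactant at its lowest located minimum at ωB97M-V/def2-TZVP//B3LYP-D3(BJ)/def2-SVP in the gas phase that comes to 26.4 kcal/mol.

The enthalpy of activation is the enthalpy of the saddle point minus the enthalpy of the reactant. For this opening, the enthalpy scale places a barrier in enthalpy above the reactant at its lowest located minimum at ωB97M-V/def2-TZVP//B3LYP-D3(BJ)/def2-SVP in the gas phase that comes to 26.5 kcal/mol.

Free energy comes next, first in its harmonic form, which gives a barrier in free energy (harmonic, 1 atm) above the reactant at its lowest located minimum at ωB97M-V/def2-TZVP//B3LYP-D3(BJ)/def2-SVP in the gas phase that comes to 26.1 kcal/mol. Treating the low modes separately leads to a barrier in free energy (low modes after Grimme, 1 atm) above the reactant at its lowest located minimum at ωB97M-V/def2-TZVP//B3LYP-D3(BJ)/def2-SVP in the gas phase that comes to 26.3 kcal/mol. The other standard state remains, and there, with the low modes treated as well, the step has a barrier in free energy (low modes after Grimme, 1 M) above the reactant at its lowest located minimum at ωB97M-V/def2-TZVP//B3LYP-D3(BJ)/def2-SVP in the gas phase that comes to 26.3 kcal/mol.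

Now the structures stay as they are, and only the level of theory is exchanged. Keeping the structures of the saddle point and of the minima on both sides as B3LYP-D3(BJ)/def2-SVP gave them, the barrier in electronic energy above the reactant at its lowest located minimum in the gas phase is 25.4 kcal/mol at B3LYP-D3(BJ)/def2-SVP, 26.4 kcal/mol at B3LYP/6-31G(d), 29.1 kcal/mol at ωB97X-D/6-311+G(d,p), 28.7 kcal/mol at ωB97X-D/def2-TZVP and 28.3 kcal/mol at ωB97M-V/def2-TZVP.

Two solvents come last. For the first, going from the gas phase to a conductor-like polarizable continuum model of toluene at B3LYP-D3(BJ)/def2-SVP, in electronic energy, raises the barrier, counted from the reactant at its lowest located minimum, by 1.1 kcal/mol. For the second, going from the gas phase to a conductor-like polarizable continuum model of acetonitrile at B3LYP-D3(BJ)/def2-SVP, in electronic energy, raises the barrier, counted from the reactant at its lowest located minimum, by 2.1 kcal/mol.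

Where does the step lead? The step has a reaction energy in electronic energy between the minima at the two ends of the path at ωB97M-V/def2-TZVP//B3LYP-D3(BJ)/def2-SVP in the gas phase that comes to 4.3 kcal/mol.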